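Notes to self on the ring expansion `[H]/N=[C:4]1\O[C:2]1(C)/[C:7](C)=[N:9]/N>>[H]/N=[c:4]1\o[c:2](C)[c:7](C)[n:9]1N`.

Start with what sits where in the reactant `[H]/N=[C:4]1\O[C:2]1(C)/[C:7](C)=[N:9]/N`. There is a three-membered ring made of an oxygen, C4 and C2. C4 carries an exocyclic imine nitrogen with its hydrogen. C2 carries a methyl group and the side chain that starts at C7. C7 has its own methyl group and a double bond to N9, and N9 bears an amino group. In the product `[H]/N=[c:4]1\o[c:2](C)[c:7](C)[n:9]1N` the ring has five members: the oxygen, C2, C7, N9 and C4. The oxygen stays bonded to C4 and to C2 on both sides of the arrow. N9-C4 forms and C4-C2 breaks. As drawn, N9-C7 drops to a single bond and C2-C7 rises to a double bond. The reacting atoms C4, C2, C7 and N9 form a ring of four atoms at the transition state.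

Now the forecast made from the structures alone. The forecaster reasoned that the oxygen and the imine nitrogen on C4 would stabilise that carbon once its bond to C2 loosens. It reasoned that the density left on C2 would spread over C2, C7 and N9, which should make N9 nucleophilic. The forecaster expected the opening of the small ring to help as well. The forecaster concluded that C4-C2 would change before N9-C4, and it thought that the nitrogen could reach C4 only once the ring had opened. It expected one saddle point governed by the cleavage, with the new bond closing afterwards on a flat stretch, so the path would run in two stages. The forecaster judged that the transition state would be central. The barrier was expected to stay moderate for a carbon-carbon cleavage.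

On to the computed path. Conventions, so I do not have to look them up again: unless something else is named, an energy here is an electronic energy at B3LYP-D3(BJ)/def2-SVP in the gas phase, and a barrier is counted from the minimum at the reactant end of the path. Also, the bond orders are of Wiberg's kind, in the IAO basis and the charges are IAO charges.

The thing to watch on the way to the top is the pair of distances from C4, one to C2 and one to N9: at 24% of the stretch of the path in which the bonds change the electronic energy at B3LYP-D3(BJ)/def2-SVP in the gas phase is 42.2 kcal/mol above the minimum at the reactant end of the path, with N9-C4 at 2.07 Å (bond order 0.22), C4-C2 at 1.66 Å (0.72).

Where is the top? In the calculation the transition state comes at 39% of the stretch of the path in which the bonds change. As for its character, the blind forecast that the transition state would be central holds: judged by how far the bond changes have come, the transition state is central.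

How high is it? The path's own maximum corresponds to a 48.8 kcal/mol barrier in electronic energy above the minimum at the reactant end of the path at B3LYP-D3(BJ)/def2-SVP in the gas phase. The single point on the same geometry gives a 51.3 kcal/mol barrier in electronic energy above the minimum at the reactant end of the path at ωB97M-V/def2-TZVP//B3LYP-D3(BJ)/def2-SVP in the gas phase. Regarding the height, the blind forecast of 27.0 kcal/mol for the barrier in electronic energy above the minimum at the reactant end of the path at B3LYP-D3(BJ)/def2-SVP in the gas phase came out 21.8 kcal/mol too low.

Next, look at the same two distances just past the saddle point: at 48% of the stretch of the path in which the bonds change the electronic energy at B3LYP-D3(BJ)/def2-SVP in the gas phase is 46.2 kcal/mol above the minimum at the reactant end of the path, with N9-C4 at 1.90 Å (bond order 0.52), C4-C2 at 1.88 Å (0.29).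

Do the two bonds change one after the other? For the new bond, N9-C4 is half changed at 50% of the stretch of the path in which the bonds change. For the old ring bond, C4-C2 is half changed at 38% of that stretch. Turning to the sequence: the blind forecast that C4-C2 would change before N9-C4 along the path has the numbers leaning in its favour: they put C4-C2 ahead, though not by enough on every measure for a firm call.

The forecast that the path would run in two stages does not hold: the path has a single stage.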